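In `C/[CH:6]=[CH:8]\[CH2:9][SiH3:1]>>C[C@@H:6]([CH:8]=[CH2:9])[SiH3:1]`, Si1-C6 has to form and Si1-C9 has to break. Reading the two sides against each other, the silyl group leaves the methylene end C9 and arrives on C6, the carbon that carries the methyl group, with C8 between them. The drawn double bond has to shift as well: C9-C8 rises to a double bond and C8-C6 drops to a single bond. The step drawn here, read from left to right, is a 1,3-silyl shift of an allylsilane.

A barrier for this step means nothing to a sceptic until its level is named. The saddle point and the minima on both sides were optimised at B3LYP-D3(BJ)/def2-SVP in the gas phase, and every other level here is a single point on those structures. So what has to be known? What does the dispersion term contribute? What happens on going to B3LYP-D3(BJ)/def2-TZVP? And what happens on going to M06-2X/6-311+G(d,p)? How high the barrier stands is a question for after those three.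

One convention has to be fixed for all of this: barriers are counted from the reactant at its lowest located minimum; unless something else is named they are given in electronic energy, in the gas phase, at B3LYP-D3(BJ)/def2-SVP. Start with the term that separates B3LYP/def2-SVP from B3LYP-D3(BJ)/def2-SVP: at B3LYP-D3(BJ)/def2-SVP, in electronic energy, the D3(BJ) dispersion term lowers the barrier, counted from the reactant at its lowest located minimum, by 1.1 kcal/mol. The basis set is the next thing to check: in electronic energy in the gas phase, the change from B3LYP-D3(BJ)/def2-SVP to B3LYP-D3(BJ)/def2-TZVP//B3LYP-D3(BJ)/def2-SVP lowers the barrier, counted from the reactant at its lowest located minimum, by 1.5 kcal/mol. The remaining test is a change of both functional and basis set: in electronic energy in the gas phase, the change from B3LYP-D3(BJ)/def2-SVP to M06-2X/6-311+G(d,p)//B3LYP-D3(BJ)/def2-SVP lowers the barrier, counted from the reactant at its lowest located minimum, by 1.8 kcal/mol.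

A shift is still no barrier, so what are the heights themselves? The saddle point as optimised carries a barrier of 51.8 kcal/mol in electronic energy above the reactant at its lowest located minimum at B3LYP-D3(BJ)/def2-SVP in the gas phase. With the dispersion term removed, it has a barrier of 52.9 kcal/mol in electronic energy above the reactant at its lowest located minimum at B3LYP/def2-SVP//B3LYP-D3(BJ)/def2-SVP in the gas phase. The single point with the other basis set comes to a barrier of 50.3 kcal/mol in electronic energy above the reactant at its lowest located minimum at B3LYP-D3(BJ)/def2-TZVP//B3LYP-D3(BJ)/def2-SVP in the gas phase. The remaining single point brings a barrier of 50.0 kcal/mol in electronic energy above the reactant at its lowest located minimum at M06-2X/6-311+G(d,p)//B3LYP-D3(BJ)/def2-SVP in the gas phase.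

One question remains: how do the two sides of the drawn equation stand to each other, each relaxed on its own? The optimised minima have a 3.1 kcal/mol reaction energy in electronic energy between the separate, relaxed molecules of the two sides at B3LYP-D3(BJ)/def2-SVP in the gas phase. With the dispersion term removed, there stands a 3.9 kcal/mol reaction energy in electronic energy between the separate, relaxed molecules of the two sides at B3LYP/def2-SVP//B3LYP-D3(BJ)/def2-SVP in the gas phase. One single point gives a 3.0 kcal/mol reaction energy in electronic energy between the separate, relaxed molecules of the two sides at B3LYP-D3(BJ)/def2-TZVP//B3LYP-D3(BJ)/def2-SVP in the gas phase. The other gives a 2.2 kcal/mol reaction energy in electronic energy between the separate, relaxed molecules of the two sides at M06-2X/6-311+G(d,p)//B3LYP-D3(BJ)/def2-SVP in the gas phase.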